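For the step `[C@@]1(CCCN1c1ccc(cc1)Cc1c(cccc1)C)([CH2:4])C.C([CH:1]=[CH2:8])#N>>C1CC[C@@]([CH2:4][CH2:8][CH:1]C#N)(N1c1ccc(Cc2c(cccc2)C)cc1)C`, how high is the barrier to joining C4 to C8, and how far apart do these two atoms stand at the saddle point?

In kind, the step is an addition of a carbon radical to an alkene with an acceptor group.

One bond forms, C4-C8, and the drawing shows no bond that breaks; C8-C1 falls to a single bond. C4 is a methylene carbon with an unpaired electron, bonded to a ring carbon that also carries a methyl group and the ring nitrogen. That ring has five members, and its nitrogen bears the aryl ring of the substrate. C8 carries two hydrogens, and C1 carries one hydrogen and the cyano group. In the product, the unpaired electron is on C1, the carbon that bears the cyano group.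

Two questions arise from the drawing: how long is C4-C8 at the saddle point, and what length does C8-C1 have there? The calculation places C4-C8 measuring 2.34 Å at the saddle point, beside C8-C1 measuring 1.35 Å in the transition state. For the double bond of the reactant, the comparison is C8-C1 measuring 1.33 Å at the reactant end of the path. Opposite them stand C4-C8 measuring 1.54 Å at the product end and C8-C1 measuring 1.49 Å at the product end of the path.

What remains is the energy: how large is the barrier, and where does the step finish? For these energies, counting starts at the two partners' complex, in gas-phase electronic energy. Both geometries and energies were produced by a neural network potential named OrbMol v2. The calculation finds a 5.2 kcal/mol barrier. For the whole step there is a reaction energy that comes to -31.0 kcal/mol from the first minimum to the last. The barrier counts from one arrangement and conformer of the partners, and a lower one is not ruled out. The potential was fitted to ωB97M-V in def2-TZVPD.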